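Look at the groups around the reacting atoms in this step as drawn: `CC(C)C[C:2](=[O:10])[CH:9]=[C:7]=[O:1].C[C:3](C(F)(F)F)=[O:5]>>CC(C)C[C:2]1=[CH:9][C:7](=[O:1])[O:5][C@@:3](C)(C(F)(F)F)[O:10]1`. As drawn, from left to right, this step is a [4+2] cycloaddition of an alpha-oxoketene with a carbonyl compound to a 1,3-dioxin-4-one.

What do you have on the left? One molecule, `CC(C)C[C:2](=[O:10])[CH:9]=[C:7]=[O:1]`, holds an unbroken chain of atoms: O10 is double-bonded to C2, C2 is singly bonded to C9, C9 is double-bonded to C7, and C7 is double-bonded to O1. C2 is a ketone carbon, and it carries an isobutyl group through that group's methylene end. C9 bears one hydrogen and stands between the ketone carbon and C7. And C7? It is the central carbon of the ketene, with only C9 and O1 as neighbours.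

The partner, `C[C:3](=[O:5])C(F)(F)F`, is a ketone too. Its carbonyl carbon C3 holds O5 by a double bond and carries a methyl group and a trifluoromethyl group.

Which atoms meet? The labels pair O10 with C3 and O5 with C7, so two bonds form: O10-C3 and C7-O5. No bond breaks as drawn. What happens to the bonds already there? C3-O5 drops to a single bond, as do O10-C2 and C9-C7, while C2-C9 rises to a double bond.

What is new in the product? A six-membered ring now runs through both oxygens O5 and O10, with its one ring double bond between C2 and C9. C7 bears O1 as a carbonyl oxygen, and C3, bonded to both ring oxygens, is now a stereocentre, drawn with one configuration.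

On geometries from B3LYP-D3(BJ)/def2-SVP throughout: electronic energies in the gas phase, with barriers from the complex of the two partners. Counted from the separated molecules this step's barrier at M06-2X/def2-TZVP is 4.3 kcal/mol: the two first bind to a complex 7.7 kcal/mol below them, and it is from that complex that the climb to the saddle point starts; so the barriers here count from it. This step's barrier is 12.0 kcal/mol at M06-2X/def2-TZVP and 10.5 kcal/mol at ωB97M-V/def2-TZVP: it moves by -1.5 kcal/mol. In its class, 248 steps computed alike, the same change comes to -1.1 kcal/mol in the median and to between -1.5 kcal/mol and -0.7 kcal/mol in eight of ten: this step lies at the lower edge of that span. Add the class's median to a barrier at M06-2X/def2-TZVP: in eight of ten or more of these steps the sum lay within 0.4 kcal/mol of the barrier at ωB97M-V/def2-TZVP; on a next step of the class allow for as much. On this step itself 12.0 kcal/mol with the median added gives 10.9 kcal/mol, 0.4 kcal/mol from the 10.5 kcal/mol at ωB97M-V/def2-TZVP: within that allowance; with nothing added the two barriers lie 1.5 kcal/mol apart; this step is one of the 248 steps counted.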